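Two bonds have to be made in `Cl[C:6]([CH:1]=[CH2:3])=[CH2:8].C1CC[C:5](=[S:7])CC1>>Cl[C:6]1=[CH:1][CH2:3][C:5]2(CCCCC2)[S:7][CH2:8]1`: C3-C5 and C8-S7. C3 is one methylene end of the chlorinated diene `[CH2:3]=[CH:1][C:6](=[CH2:8])Cl`, and C8 is its other methylene end, attached to the chlorine-bearing carbon C6. C5 and S7 are the carbon and the sulfur of the thiocarbonyl group in `[S:7]=[C:5]1CCCCC1`. So each end of the diene meets one atom of the carbon-sulfur double bond. No bond has to break outright: the four carbons of the chain stay linked, and the chlorine stays on C6. The change within the chain lies in its bonds. C3-C1 drops to a single bond, C6-C8 drops to a single bond, and C1-C6 rises to a double bond. C5-S7 drops to a single bond. The product `ClC1=CCC2(CCCCC2)SC1` carries a new six-membered ring that holds one sulfur atom, and this ring shares a single spiro carbon with the saturated carbocycle. The step drawn here, read from left to right, is a hetero-Diels-Alder reaction of a diene with a thiocarbonyl compound.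

Three questions are open. How high does the saddle point lie above the starting molecules? How far does that height depend on the method used for the energy? What happens to it when a solvent continuum surrounds the molecules?

A height needs a stated convention: here the level is ωB97M-V/def2-TZVP//B3LYP-D3(BJ)/def2-SVP in the gas phase, energies are told in electronic energy and a barrier is measured from the separated molecules, save where something else is named. For this step the calculation arrives at a barrier of 14.4 kcal/mol at ωB97M-V/def2-TZVP//B3LYP-D3(BJ)/def2-SVP in the gas phase, in electronic energy, above the separated molecules.

The same structures can be evaluated again with other methods. With the saddle point and the minima on both sides kept as optimised at B3LYP-D3(BJ)/def2-SVP, the barrier in electronic energy above the separated molecules in the gas phase comes to 8.1 kcal/mol at B3LYP-D3(BJ)/def2-SVP, 12.2 kcal/mol at M06-2X/6-311+G(d,p), 9.6 kcal/mol at PBE0-D3(BJ)/def2-TZVP, 13.4 kcal/mol at ωB97X-D/def2-SVP and 14.4 kcal/mol at ωB97M-V/def2-TZVP. Each value can also be read as a shift from the geometry's own method. With B3LYP-D3(BJ)/def2-SVP as the reference, M06-2X/6-311+G(d,p)//B3LYP-D3(BJ)/def2-SVP gives a barrier, counted from the separated molecules, that is 4.1 kcal/mol higher, in electronic energy in the gas phase. In the same comparison, with B3LYP-D3(BJ)/def2-SVP as the reference, PBE0-D3(BJ)/def2-TZVP//B3LYP-D3(BJ)/def2-SVP gives a barrier, counted from the separated molecules, that is 1.5 kcal/mol higher, in electronic energy in the gas phase. Likewise, with B3LYP-D3(BJ)/def2-SVP as the reference, ωB97X-D/def2-SVP//B3LYP-D3(BJ)/def2-SVP gives a barrier, counted from the separated molecules, that is 5.3 kcal/mol higher, in electronic energy in the gas phase.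

Four solvent continua remain to be examined. In the first, the barrier, counted from the separated molecules, moves by 0.7 kcal/mol on the way from the gas phase into a conductor-like polarizable continuum model of acetonitrile, at B3LYP-D3(BJ)/def2-SVP, in electronic energy: the two values count as about the same. In the second, the barrier, counted from the separated molecules, moves by 1.0 kcal/mol on the way from the gas phase into the SMD (solvation model based on density) continuum model of acetonitrile, at B3LYP-D3(BJ)/def2-SVP, in electronic energy: the two values count as about the same. In the third, the barrier, counted from the separated molecules, moves by 0.4 kcal/mol on the way from the gas phase into a conductor-like polarizable continuum model of toluene, at B3LYP-D3(BJ)/def2-SVP, in electronic energy: the two values count as about the same. In the fourth, the barrier, counted from the separated molecules, rises by 1.1 kcal/mol on the way from the gas phase into the SMD (solvation model based on density) continuum model of toluene, at B3LYP-D3(BJ)/def2-SVP, in electronic energy.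

Where does the step lead? The step has a -30.3 kcal/mol reaction energy at B3LYP-D3(BJ)/def2-SVP in the gas phase, in electronic energy, between the minima at the two ends of the path. The path closes with a -34.3 kcal/mol reaction energy at ωB97M-V/def2-TZVP//B3LYP-D3(BJ)/def2-SVP in the gas phase, in electronic energy, between the minima at the two ends of the path.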